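Start with the drawing and with what sits on and next to the reacting atoms: `C[C@:1](C(N)=O)([CH2:4][CH:2]=[CH2:7])[CH:8]=[CH2:9]>>C/[C:1](C(N)=O)=[CH:8]/[CH2:9][CH2:7][CH:2]=[CH2:4]`. The step drawn here, read from left to right, is a Cope rearrangement.

The reactant is one open-chain molecule built around C1, a quaternary carbon with four different groups on it: a methyl group, a primary amide group, a vinyl group made of C8 and C9, and an allyl group made of C4, C2 and C7. C1 is a stereocentre. The methyl and amide groups stay on C1 through the step. C8 bears one hydrogen, and C9 is a methylene end. On the other arm, C4 is a methylene group tied to C1, C2 bears one hydrogen, and C7 is a methylene end. Read along the chain, C9, C8, C1, C4, C2 and C7 are six carbons in a row, with a double bond at each end of the row and the single bond C4-C1 in the middle.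

The two ends of the row join: C7-C9 forms, a new carbon-carbon single bond. C4-C1 breaks. C2-C4 rises to a double bond, and so does C1-C8. C7-C2 drops to a single bond, and so does C8-C9. At the saddle point the reacting atoms form a ring of six atoms, in a chair shape.

The product is again an open chain. C1 has lost its stereocentre and now bears the methyl and amide groups on the new C1-C8 double bond, with the methyl group and C9 on opposite sides of it as drawn. C4 is now a methylene end on C2.

The geometries come from B3LYP-D3(BJ)/def2-SVP; the barriers, electronic energies in the gas phase, count from the reactant at its lowest located minimum. 30.8 kcal/mol at B3LYP/def2-SVP, 28.4 kcal/mol at B3LYP-D3(BJ)/def2-SVP: this step's barrier moves by -2.4 kcal/mol between the two. For that change the class's median is -2.6 kcal/mol over 506 steps computed alike; eight of ten lie between -5.0 kcal/mol and -1.6 kcal/mol; this step lies inside that span. In eight of ten or more of these steps the class's median, added to the barrier at B3LYP/def2-SVP, gave the barrier at B3LYP-D3(BJ)/def2-SVP to within 2.4 kcal/mol: on a next step of the class computed alike allow for that much. On this step itself 30.8 kcal/mol with the median added gives 28.2 kcal/mol, 0.2 kcal/mol from the 28.4 kcal/mol at B3LYP-D3(BJ)/def2-SVP: within that allowance.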